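In `O=[C:1]=[C:2](F)F.CC(C)(C)[C:6]#[CH:5]>>CC(C)(C)[C:6]1=[CH:5][C:2](F)(F)[C:1]1=O` the bonds to be made are C2-C5 and C1-C6. Two bonds already present change as well: C2-C1 drops to a single bond, and C6-C5 drops to a double bond. Nothing leaves: every atom of the two reactants stands in the product.

Which molecules bring these atoms? The ketene `O=[C:1]=[C:2](F)F` brings C1 and C2. C1 is the middle carbon of its chain, joined by double bonds to oxygen on one side and to C2 on the other. The alkyne `CC(C)(C)[C:6]#[CH:5]` brings C5 and C6, joined by a triple bond. C5 is the terminal carbon of that alkyne, and C6 is the internal one.

What do they become? The product `CC(C)(C)[C:6]1=[CH:5][C:2](F)(F)[C:1]1=O` holds a four-membered ring. Going round it, the atoms are C1, C2, C5 and C6, and C6 closes back onto C1. The oxygen on C1 stays as a carbonyl group in the ring, and the double bond of the ring lies between C5 and C6.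

The step drawn here, read from left to right, is a [2+2] cycloaddition of a ketene with an alkyne to a cyclobutenone.

Which end meets which? As drawn, the carbonyl carbon of the ketene, C1, pairs with C6, and the other ketene carbon, C2, pairs with the terminal carbon C5. The reaction is drawn with this one pairing, and the two new bonds arise in the same step.

What do the reacting atoms carry? C1 carries the oxygen, and it carries that oxygen from reactant to product. C2 carries two fluorine atoms; in the ketene it has these two and its double bond to C1, and in the product it is a saturated ring carbon with both fluorine atoms still on it. C5 carries one hydrogen, the alkyne hydrogen, which stays on it in the product. C6 carries a tert-butyl group, and the three methyl groups of that substituent are joined to the carbon bonded to C6.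

What stands next to what in the ring? The carbonyl carbon C1 has the fluorine-bearing C2 on one side and the tert-butyl-bearing C6 on the other. C5, with its hydrogen, lies between C2 and C6.

Energies are electronic, at B3LYP-D3(BJ)/def2-SVP in the gas phase, counted from the complex of the two partners; how far a bond has come means the share made of its change in Wiberg bond order between the path's two ends. The step has a barrier of 7.0 kcal/mol and a reaction energy of -69.5 kcal/mol. At the saddle point C2-C5 measures 2.71 Å (bond order 0.09) and C1-C6 measures 1.94 Å (bond order 0.35). There the two forming bonds have come 22% of their way on the mean; in its class, 54 steps computed alike, the median is 36% and eight of ten lie between 22% and 46%: this step lies at the lower edge of that span, within a point of its end. Of these steps the half with a reaction energy of -40.7 kcal/mol or under has its saddle points at a median of 29%, the other half at 44%: in this class the bonds have come less far at the saddle points of the more downhill steps; this step is of the more downhill half. Three classes computed alike, in the order of their median reaction energies, each with that median and with the median of how far the bonds have come at its saddle points: this step's own class, 54 steps: -40.7 kcal/mol, 36%; 680 steps of the kind a 1,3-dipolar cycloaddition of a diazo compound to an alkene: -23.1 kcal/mol, 34%; 181 steps of the kind a 1,3-silyl shift of an allylsilane: +4.2 kcal/mol, 51%. Over the steps of this step's class the bond in C2-C5's place is the further along at the saddle point in 0 of every 100, the one in C1-C6's place in 98; in 2 the two are level or no call can be made; in this step C1-C6 is the further along. In this step's class the bonds have come within 14 points of the class's median in eight of ten or more of the steps: so much to allow for on a next step of the class; less far the more downhill that next step is. At the more reliable ωB97M-V/def2-TZVP the median reaction energy for the 1,3-dipolar cycloaddition of a diazo compound to an alkene would be about -31 kcal/mol in place of -23.1 kcal/mol.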